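`N#Cc1ccc(-[n:6]2[n:4][c:7](-c3ccccc3)[o:2][c:8]2=O)cc1`

As drawn, N6 carries a benzene ring with a cyano group para to it, C7 carries a plain phenyl group, and C8 carries a carbonyl oxygen: `N#Cc1ccc(-[n:6]2[n:4][c:7](-c3ccccc3)[o:2][c:8]2=O)cc1>>N#Cc1ccc([N-:6][N+:4]#[C:7]c2ccccc2)cc1.O=[C:8]=[O:2]`. The step drawn here, read from left to right, is a loss of carbon dioxide from a 1,3,4-oxadiazol-2(3H)-one to a nitrile imine.

The reactant is one neutral molecule with no formal charges, built on a heterocycle of five ring atoms: two nitrogens, one oxygen and two carbons. Going round that ring, N6 is bonded to N4, N4 to C7, C7 to O2, O2 to C8, and C8 back to N6. N4 bears no substituent. C8 holds three heteroatoms: N6, O2 and its carbonyl oxygen. C7 holds N4, O2 and the phenyl group.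

Two bonds break, C7-O2 and N6-C8, and the ring opens into two separate molecules. No new bond joins two atoms that were apart in the reactant. One product is the nitrile imine, an open chain of N6, N4 and C7 with an aryl group at each end. In it, C7 has two neighbours, N4 and the phenyl group, and C7-N4 is drawn as a triple bond. N4 carries a formal positive charge and N6 a formal negative charge, and the molecule as a whole is neutral. N6 has two neighbours, N4 and its aryl group. The other product is carbon dioxide, made of C8, O2 and the carbonyl oxygen. C8-O2 rises to a double bond, and C8 now has a double bond to each of its two oxygens.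

All energies are electronic energies in the gas phase; the geometries come from B3LYP-D3(BJ)/def2-SVP and stay the same at both levels; a reaction energy is the difference between the separate, relaxed molecules of the two sides. This step's reaction energy is 42.6 kcal/mol at M06-2X/def2-TZVP and 46.5 kcal/mol at ωB97M-V/def2-TZVP; that is a shift of +3.9 kcal/mol. Over 111 counted steps of this class, shifts run from +1.6 kcal/mol to +3.8 kcal/mol in eight cases of ten, with a median of +2.5 kcal/mol; among those counted, this step lies over that span. With a further step of this class in hand, the estimate of the reaction energy at ωB97M-V/def2-TZVP is the value at M06-2X/def2-TZVP plus 2.5 kcal/mol, with a margin of 1.3 kcal/mol, that span's farthest reach from its median; the margin tells how well the one level can stand in for the other in this class, not how accurate either is. On this step: 42.6 kcal/mol plus 2.5 kcal/mol gives 45.1 kcal/mol; the value computed at ωB97M-V/def2-TZVP is 46.5 kcal/mol, 1.4 kcal/mol away, outside the margin.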